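The question is which bonds change in the step `CC(C)/[CH:2]=[S+:4]/[O-:7].CC(C)[C:1]#[C:6]C>>CC(C)[C@H:2]1[S:4][O:7][C:6](C)=[C:1]1C(C)C` and how high its barrier comes out.

The ring of atoms in which the bonds change has five members at the saddle point: C2, S4, O7, C6 and C1. C2, S4 and O7 belong to `CC(C)/[CH:2]=[S+:4]/[O-:7]`, a chain of three atoms in which C2 is double-bonded to S4 and S4 is joined to O7. S4 bears a formal plus charge and O7 a formal minus charge. C2 also carries one hydrogen and an isopropyl group. C1 and C6 belong to `C[C:6]#[C:1]C(C)C`, where they share a triple bond; C1 carries an isopropyl group and C6 a methyl group.

The ends of the chain are C2 and O7, and these are the atoms that reach the triple bond. C2 meets C1, the carbon with the isopropyl group, and O7 meets C6, the carbon with the methyl group. The new bonds C2-C1 and O7-C6 join the chain and the triple bond, so a ring closes. Two bonds form in the same step. C2-S4 drops to a single bond, and C1-C6 drops to a double bond.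

The product `C[C:6]1=[C:1](C(C)C)[C@@H:2](C(C)C)[S:4][O:7]1` has a ring of five atoms. In it S4 stands between C2 and O7, joined to each by a single bond, and neither S4 nor O7 bears a formal charge. C2 has four single bonds, to its hydrogen, its isopropyl group, S4 and C1, and the product is drawn with one configuration at this carbon. C1 and C6 hold the double bond of the ring, and each keeps its group. No hydrogen moves and no atom leaves: the product holds every atom of both partners.

Energies are electronic, at B3LYP-D3(BJ)/def2-SVP; the barrier is counted from the complex of the two partners; each number in a solvent rests on single points at the gas-phase geometries and is set against the gas phase; 0.5 kcal/mol or less counts as about the same.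

For the closure of C2-C1 and O7-C6, the calculation finds a barrier of 19.3 kcal/mol in the gas phase.

Acetonitrile raises the barrier by 1.8 kcal/mol in the conductor-like model and raises it by 1.7 kcal/mol in SMD.

Toluene raises the barrier by 1.0 kcal/mol in the conductor-like model and raises it by 0.8 kcal/mol in SMD.

In the conductor-like model the barrier comes out 0.8 kcal/mol higher in acetonitrile than in toluene.

Charges are IAO charges.

The labelled atoms are C2, S4 and O7 of the three-atom chain and C1 and C6 of the triple bond; at them C2-C1 and O7-C6 form, C2-S4 drops to a single bond and C1-C6 drops to a double bond.

The labelled atoms bear 0.40 e less charge, whatever its sign, at the transition state than at the reactant end of the path.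

In every 100 steps computed alike whose labelled atoms bear over 0.10 e less charge, signs aside, at the transition state, acetonitrile in the conductor-like model lowers the barrier in 31, raises it in 34 and leaves it about the same in 35: this step belongs to the 34 with the higher barrier; in SMD acetonitrile raises this step's barrier. Oxidised sulfur needs a larger basis than def2-SVP. On the same geometries the more reliable ωB97M-V/def2-TZVP gives this step a gas-phase barrier of 26.5 kcal/mol.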